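The reaction drawn for the ethoxycarbonyl member is `CCOC(=O)/[CH:3]=[CH:4]/[O:2][CH2:8][C:5]#[CH:6]>>CCOC(=O)[C@H:3]([CH:6]=[C:5]=[CH2:8])[CH:4]=[O:2]`. C3 is double bonded to C4, C4 carries O2, O2 carries the methylene carbon C8, and C8 is joined to C5, which is triply bonded to the terminal carbon C6. The methoxy member, `CO/[CH:3]=[CH:4]/[O:2][CH2:8][C:5]#[CH:6]`, has the same chain and bears a methoxy group on C3 where the ethoxycarbonyl member bears its ester group. C3 therefore holds a carbon substituent in one member and an oxygen substituent in the other. In both, C3-C6 forms and O2-C8 breaks in the same step, while C4-O2 and C5-C8 rise to double bonds, C5-C6 drops to a double bond and C3-C4 drops to a single bond. The one change sits directly on an atom that gains a bond.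

From these structures the forecaster reasoned that negative charge would build on C3 at the transition state. The ester group should delocalize that charge into its carbonyl, and the methoxy group would only destabilize it through its lone pair. The forecaster expected the ethoxycarbonyl member to have the lower barrier, and it guessed a definite gap in that member's favour.

What follows is electronic energy at ωB97M-V/def2-TZVP on geometries from B3LYP-D3(BJ)/def2-SVP in the gas phase wherever nothing else is named, with each barrier counted from the reactant at its lowest located minimum. On the ordering of the two barriers, the blind forecast that the ethoxycarbonyl member would have the lower barrier does not hold: the barrier in electronic energy above the reactant at its lowest located minimum at ωB97M-V/def2-TZVP//B3LYP-D3(BJ)/def2-SVP in the gas phase for the ethoxycarbonyl member, 34.7 kcal/mol, is higher than that for the methoxy member, 29.5 kcal/mol. The blind forecast of 3.0 kcal/mol for the gap by which the ethoxycarbonyl member would lie below the other, both barriers taken in electronic energy above the reactant at its lowest located minimum at ωB97M-V/def2-TZVP//B3LYP-D3(BJ)/def2-SVP in the gas phase, came out 8.2 kcal/mol too large. Taken from one member to the other, the barrier in electronic energy above the reactant at its lowest located minimum at ωB97M-V/def2-TZVP//B3LYP-D3(BJ)/def2-SVP in the gas phase of the methoxy member lies 5.2 kcal/mol below that of the ethoxycarbonyl member. Beside this stands a second pair of barriers, at the level of the geometries: the barrier in electronic energy above the reactant at its lowest located minimum at B3LYP-D3(BJ)/def2-SVP in the gas phase for the methoxy member, 23.7 kcal/mol, is lower than that for the ethoxycarbonyl member, 30.2 kcal/mol.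

What do the two transition states look like? In both members the reacting atoms form a ring of six atoms. The bond orders are of Wiberg's kind, in the IAO basis and the charges are IAO charges, at B3LYP-D3(BJ)/def2-SVP. Starting with the two bonds drawn as changing, the two members are about the same in the share of its change in bond order that C3-C6 has made, the share of its change in bond order that O2-C8 has made and the charge on O2, all at the transition state. At the transition state of the methoxy member, C3-C6 is less advanced than O2-C8. For the position along the path, the transition state is early in both members.

The charges on the carbons of the ring come next. At C3, the seat of the change, the charge on C3 at the transition state of the methoxy member, 0.05 e, is more positive than that at the transition state of the ethoxycarbonyl member, -0.23 e. At C8, the carbon bonded to O2 in the reactant, the charge on C8 at the transition state of the ethoxycarbonyl member, -0.11 e, is more positive than that at the transition state of the methoxy member, -0.15 e. Where the step ends, the reaction energy in electronic energy between the separate, relaxed molecules of the two sides at ωB97M-V/def2-TZVP//B3LYP-D3(BJ)/def2-SVP in the gas phase for the methoxy member, -22.9 kcal/mol, is lower than that for the ethoxycarbonyl member, -15.7 kcal/mol. At C6, the end of the triple bond that meets C3, the charge on C6 at the transition state of the ethoxycarbonyl member, -0.15 e, is more positive than that at the transition state of the methoxy member, -0.20 e.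

Does the charge on C6 at the transition state go along with the barrier in this pair?

In this pair the lower barrier in electronic energy above the reactant at its lowest located minimum at ωB97M-V/def2-TZVP//B3LYP-D3(BJ)/def2-SVP in the gas phase goes with the more negative charge on C6 at the transition state.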